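`CC(C)[C:5]1=[C:1](C)[CH2:10][CH:4]=[CH:8][CH2:3]1`

Next to the two ring methylene carbons, C3 and C10, stand the two substituted alkene carbons: C5 carries an isopropyl group and C1 a methyl group, and the reaction as drawn is `CC(C)[C:5]1=[C:1](C)[CH2:10][CH:4]=[CH:8][CH2:3]1>>CC(C)[c:5]1[c:1](C)[cH:10][cH:4][cH:8][cH:3]1.[H][H]`. As drawn, from left to right, this step is a loss of dihydrogen from a cyclohexa-1,4-diene to an arene.

The reactant is one ring of six carbons with two carbon-carbon double bonds in it. One of them, C5-C1, holds both substituents of the ring. The other, C4-C8, has one hydrogen on each carbon and no other group. Between the two double bonds lie the methylene carbons. C3 is joined to C5 and C8, C10 is joined to C1 and C4, and two ring atoms separate C3 from C10 along either side of the ring. So C3 has the isopropyl-bearing carbon on one side and an unsubstituted alkene carbon on the other, and C10 has the methyl-bearing carbon on one side and an unsubstituted alkene carbon on the other. Each methylene carries two hydrogens, and one on each is named here after its carbon: H3 on C3, H10 on C10.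

Those two hydrogens leave as one molecule. The C3-H3 bond breaks, the C10-H10 bond breaks, and the new bond H3-H10 forms, so one bond forms and two break in this step. The four ring single bonds at the methylene carbons, C3-C5, C3-C8, C1-C10 and C10-C4, each gain double-bond character, and the two double bonds, C5-C1 and C4-C8, give up double-bond character. What is new in the organic product is a benzene ring: C3 and C10 each now bear one hydrogen, as C4 and C8 do, while C5 keeps the isopropyl group and C1 the methyl group, on neighbouring ring carbons.

B3LYP-D3(BJ)/def2-SVP for energies, geometries and harmonic frequencies alike, an ideal gas at 298.15 K and 1 atm; in this class one molecule passes through the saddle point, and barriers count from the reactant at its lowest located minimum. The Gibbs free energy of activation is the electronic barrier plus the changes in zero-point energy and thermal enthalpy, plus the entropy term, which is minus the temperature times the change in entropy. In electronic energy 44.8 kcal/mol, in free energy 40.7 kcal/mol: this reaction's correction comes to -4.1 kcal/mol. Over 74 counted reactions of the class: a median of -4.0 kcal/mol, -4.3 kcal/mol to -3.5 kcal/mol for four in five; here it lies inside that range. Among these reactions a correction of -4.0 kcal/mol brought the electronic barrier to the one in free energy, within a margin of 0.5 kcal/mol, in at least four cases in five. What the median correction gives here, 40.8 kcal/mol, misses the computed 40.7 kcal/mol by 0.1 kcal/mol: inside the margin.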